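`c1coc([S@@:3]([S:9][CH3:5])=[O:1])c1>>[CH2:5]=[S:9].c1coc([S:3][OH:1])c1`

`N#CC[S@:3]([S:9][CH3:5])=[O:1]>>[CH2:5]=[S:9].N#CC[S:3][OH:1]`

Read from left to right, both reactions drawn here are of one class: each is a syn elimination of a thiosulfinate over five centres, giving a thiocarbonyl compound and a sulfenic acid.

What stays the same in the 2-furyl member and the cyanomethyl member is the working end of the molecule: S3 carries O1 and is bonded to S9, and S9 carries a methyl group, made up of C5 and its hydrogens, among them H5. In both reactions O1 picks up H5 from that methyl group. The H5-O1 bond forms, the H5-C5 bond breaks and the S9-S3 bond breaks, and C5-S9 rises to a double bond while S3-O1 drops to a single bond. The one thing changed is the group on S3, an atom that loses its bond to S9. In the 2-furyl member that group is a furan ring, joined through the ring carbon next to the ring oxygen; in the cyanomethyl member it is a methylene carrying a cyano group. Both reactions give thioformaldehyde, plus a sulfenic acid in which S3 keeps its group and O1 now carries the former H5.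

Which barrier is the lower is said only for gaps over 1.0 kcal/mol; each structure is the one optimised in the gas phase, with the solvent model added by a single-point calculation; the zero of both barriers is the reactant at its lowest located minimum; the barriers are given in electronic energy, all of them at B3LYP-D3(BJ)/def2-SVP.

In the gas phase one finds a barrier of 17.6 kcal/mol for the 2-furyl member and of 18.9 kcal/mol for the cyanomethyl member; between the two lies a gap of 1.3 kcal/mol, the 2-furyl member being the lower.

The 2-furyl member comes to a barrier of 18.3 kcal/mol in a conductor-like polarizable continuum model of toluene, the cyanomethyl member to one of 19.4 kcal/mol; the 2-furyl member's is the lower by 1.1 kcal/mol.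

With the change of medium the 2-furyl member's barrier moves by +0.7 kcal/mol and the cyanomethyl member's by +0.5 kcal/mol; the gap, the cyanomethyl member's barrier less the 2-furyl member's, goes from +1.3 kcal/mol to +1.1 kcal/mol: a move of 0.2 kcal/mol.

Among 64 counted pairs that 51 reactions of the class form, the same change of medium moves a barrier by 0.5 kcal/mol in the median and a pair's gap by 0.2 kcal/mol, sizes without sign; eight of ten gaps move by 0.4 kcal/mol or less; 32 of the pairs have a gap that is called in the gas phase: in the conductor-like model of toluene the order is kept in 28 of these, turned round in none and too close to call in 4; this pair is among those counted.

For a further pair of this class, the gap in the conductor-like model of toluene is usually found within 0.4 kcal/mol of the gap in the gas phase; against a gap's 0.2 kcal/mol, a barrier's own median move is 0.5 kcal/mol: twice as much or more; the 0.4 kcal/mol comes from the spread of the gaps' moves and says nothing of the error of the continuum model.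

This pair's gap moves by 0.2 kcal/mol, within the allowance of 0.4 kcal/mol; the order of the two holds, with the 2-furyl member the lower in the gas phase as in the conductor-like model of toluene.

How often such an estimate holds was counted on some computed cases of the class; for further cases it may hold less often.

A basis as small as def2-SVP describes oxidised sulfur poorly. On the same geometries the more reliable ωB97M-V/def2-TZVP gives gas-phase barriers of 29.5 kcal/mol for the 2-furyl member and 29.5 kcal/mol for the cyanomethyl member. By those values the two barriers are too close to rank. In toluene, by the same solvent shifts as above, they become 30.2 kcal/mol for the 2-furyl member and 30.0 kcal/mol for the cyanomethyl member, so there the two barriers are too close to rank.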